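`C[C:8]1=[C:6](Cl)[C:7](=O)[C:2](=[O:9])[N:1]1C`

Bonds to account for, by label: N1-C2 and C2-C7, in `C[C:8]1=[C:6](Cl)[C:7](=O)[C:2](=[O:9])[N:1]1C>>C/[C:8]([C:6](Cl)=[C:7]=O)=[N:1]\C.[C-:2]#[O+:9]`.

The step drawn here, read from left to right, is a loss of carbon monoxide from a pyrrole-2,3-dione to an imidoylketene.

The left side is one molecule, a five-membered ring of one nitrogen and four carbons. N1 carries a methyl group and is bonded to C2 and C8. C2 bears the carbonyl oxygen O9, and its neighbour C7 bears a carbonyl oxygen of its own. C6 carries chlorine and is double-bonded to C8, which holds the second methyl group.

The right side has two molecules: the open-chain imidoylketene and carbon monoxide. N1-C2 breaks and C2-C7 breaks, and C2 leaves the ring with O9. No bond on the right joins two atoms that were apart on the left. As drawn, C2-O9 is a triple bond, with a formal minus charge on C2 and a formal plus charge on O9. In the imidoylketene, N1-C8 rises to a double bond and C6-C8 drops to a single bond. C7-C6 rises to a double bond, which gives C7 two double bonds, one to C6 and one to its oxygen. N1 now has two neighbours, its methyl carbon and C8.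

Each reaction energy is taken between the separate, relaxed molecules of the two sides; both levels are run on one set of geometries, from B3LYP-D3(BJ)/def2-SVP; the comparison is of electronic energies in the gas phase. At B3LYP/def2-SVP this step's reaction energy is 43.2 kcal/mol; at B3LYP-D3(BJ)/def2-SVP it is 47.3 kcal/mol: the reaction energy shifts by +4.1 kcal/mol. Among the 226 steps counted for this class, the median shift is +3.9 kcal/mol, with eight of ten between +3.4 kcal/mol and +4.2 kcal/mol; this step, one of those counted, lies inside that span. With a further step of this class in hand, the reaction energy at B3LYP-D3(BJ)/def2-SVP is estimated as the one at B3LYP/def2-SVP plus 3.9 kcal/mol, with a margin of 0.5 kcal/mol, as far as that span reaches from the median; such a margin covers the move from one level to the other and says nothing of the error left at the second. This step by the rule: 43.2 kcal/mol plus 3.9 kcal/mol comes to 47.1 kcal/mol, where B3LYP-D3(BJ)/def2-SVP gives 47.3 kcal/mol; the two values lie 0.2 kcal/mol apart, inside the margin. This step's reaction energy is better taken from ωB97M-V/def2-TZVP, which on the same geometries gives +37.7 kcal/mol.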